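The forecaster thought of a reactive dipole rich in electrons the moment it saw these two structures. You have the same drawing in front of you: `c1ccc([C:3]#[N+:8][CH2-:6])cc1.c1cc([C:2]#[CH:1])co1>>c1ccc([C:3]2=[N:8][CH2:6][CH:1]=[C:2]2c2ccoc2)cc1`. As drawn, from left to right, this step is a 1,3-dipolar cycloaddition of a nitrile ylide to an alkyne. Partner A is `[CH2-:6][N+:8]#[C:3]c1ccccc1`, which bears C3, C6 and N8, and partner B is `[CH:1]#[C:2]c1ccoc1`, which bears C1 and C2.

Read the labels before you do anything else. In partner A, C3 carries the phenyl ring and is triple-bonded to N8, and N8 is joined to the methylene end C6; the drawing puts the formal positive charge on N8 and the formal negative charge on C6. In partner B, C1 is the terminal carbon of the triple bond, and C2 carries the furan ring. What must happen? C3-C2 forms, C6-C1 forms, and a five-membered ring closes that holds C3, N8, C6, C1 and C2.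

Now think along with the forecaster. Which end of the dipole would reach for the alkyne with greater force? The forecaster reasoned that the filled orbital of the dipole would donate into the empty orbital of the alkyne. It expected the largest coefficient of that filled orbital on C6 because C6 bore the formal negative charge and no stabilising substituent, but this was probably a mistake: in such a nitrile ylide the largest coefficient usually lies on the nitrile carbon, C3. On the forecaster's premise, C3 should be the weaker nucleophile, and the phenyl ring should shield it. And on the alkyne? The forecaster expected C1 to carry the larger coefficient of the accepting orbital and to be the open end of the molecule. Put those two ends together, and what would you get? The forecaster concluded that the C6-C1 contact would be clearly the shorter one at the transition state, and it expected C3-C2 to stay the longer one by a clear margin.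

How high would the climb be? The forecaster reasoned from the reactivity of the dipole and the readiness of the alkyne at its terminal carbon to a figure for the barrier. It thought the conjugation in both partners would be only mildly disturbed at such a long-range geometry. And the look of the transition state? The forecaster inferred that the long contacts and that barrier would together mark it as early.

Now open the calculation, and begin with the geometry. It locates a saddle point with a single imaginary frequency of 356i cm-1. Take the contact at the phenyl end of the dipole: the optimised structure has a C3-C2 distance of 2.52 Å at the transition state. The forecast of 2.70 Å for C3-C2 is 0.18 Å longer than the calculated value. Move to the methylene end, where the computed structure shows a C6-C1 distance of 2.42 Å. The forecast of 2.25 Å for C6-C1 is 0.17 Å shorter than the calculated value.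

How do the two contacts share the motion across the saddle? C3-C2 makes up 26% of the stretching of the two forming bonds in the imaginary mode, and C6-C1 makes up 74% of the stretching of the two forming bonds in the imaginary mode. Where do they finish? You find a C3-C2 distance of 1.50 Å at the product end of the path and a C6-C1 distance of 1.50 Å. Along the path the bonds change in one stage.

How far have the bonds come by the saddle point? By bond order is meant the Wiberg bond order in the IAO basis, by charge the IAO charge, at B3LYP-D3(BJ)/def2-SVP. The optimised structure carries a bond order of 0.17 for C3-C2 at the transition state and a bond order of 0.23 for C6-C1. Two bonds already present in the partners belong here as well, and you can read a bond order of 2.60 for C2-C1 and a bond order of 1.45 for C6-N8. In terms of progress, C3-C2 has made 16% of its change in bond order, and C6-C1 has made 22% of its change in bond order. The two forming bonds have made 19% of their change in bond order on average. The calculation also assigns a synchronicity of 0.85 at the transition state. The blind forecast that the transition state would be early holds: the saddle point is early.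

That leaves the energies, so fix your reference point. Unless something else is named, an energy here is an electronic energy at ωB97M-V/def2-TZVP on geometries from B3LYP-D3(BJ)/def2-SVP in the gas phase, and a barrier is counted from the separated molecules. What does the whole step deliver? The calculation arrives at a reaction energy in electronic energy between the separate, relaxed molecules of the two sides at ωB97M-V/def2-TZVP//B3LYP-D3(BJ)/def2-SVP in the gas phase that comes to -95.1 kcal/mol.

What does it cost to reach the saddle point? Each partner has to be bent into its transition-state shape, and you can put a price on that. The electronic distortion energy of partner B at B3LYP-D3(BJ)/def2-SVP in the gas phase, 6.5 kcal/mol, is smaller than that of partner A, 10.5 kcal/mol. The 10.5 kcal/mol of electronic energy to distort partner A, the 6.5 kcal/mol of electronic energy to distort partner B and the electronic interaction energy of -12.4 kcal/mol between them add up to the barrier of 4.6 kcal/mol in electronic energy above the separated molecules at B3LYP-D3(BJ)/def2-SVP in the gas phase.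

How high, then, is the barrier that you asked about at the start? The calculation settles on a barrier of 7.6 kcal/mol in electronic energy above the separated molecules at ωB97M-V/def2-TZVP//B3LYP-D3(BJ)/def2-SVP in the gas phase. The blind forecast of 9.5 kcal/mol for the barrier in electronic energy above the separated molecules at ωB97M-V/def2-TZVP//B3LYP-D3(BJ)/def2-SVP in the gas phase lies 1.9 kcal/mol over the calculated value and counts as a hit.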